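`C/C(C1CCC1)=[C:8]1\[CH2:1][C:2](=O)[O:9]1`

Let us look at what sits on the board. The reactant holds a four-membered ring with a carbonyl group in it. Its ring atoms are C1, C2, O9 and C8. C1 is a methylene carbon, with C8 on one side and C2 on the other. C2 carries the carbonyl oxygen and is bonded to the ring oxygen O9. C8 also bears an exocyclic double bond, and the other carbon of that double bond holds a methyl group and a cyclobutyl group. The reaction we want to follow is `C/C(C1CCC1)=[C:8]1\[CH2:1][C:2](=O)[O:9]1>>CC(C1CCC1)=[C:8]=[O:9].O=[C:2]=[CH2:1]`. As drawn, from left to right, this step is a [2+2] cycloreversion of a 4-alkylidene beta-lactone to two ketenes. Reading across the arrow, C1-C8 breaks and C2-O9 breaks. C1-C2 rises to a double bond in the parent ketene, and O9-C8 rises to a double bond in the disubstituted ketene.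

What should this cost? From the structures one would expect a clearly uphill step. The forecaster reasoned that two sigma bonds would be traded for two new pi bonds inside ketenes. Ketenes were thought to be high-energy groups with poor stabilisation. The methyl and cyclobutyl groups should ease that cost somewhat. The forecaster expected the saddle point to lie above the products. Both ring bonds should be stretched there, and the ketene geometries should be only partly developed. The forecaster reasoned from the reverse direction. It reasoned that joining two ketenes would itself need an activated climb. It expected the barrier to be that climb plus the reaction energy.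

Now we need energies, and we agree that unless something else is named, an energy here is an electronic energy at ωB97M-V/def2-TZVP on geometries from B3LYP-D3(BJ)/def2-SVP in the gas phase, and a barrier is counted from the reactant at its lowest located minimum. The calculation gives the step a barrier in electronic energy above the reactant at its lowest located minimum at ωB97M-V/def2-TZVP//B3LYP-D3(BJ)/def2-SVP in the gas phase that comes to 54.1 kcal/mol. The blind forecast of 45.0 kcal/mol for the barrier in electronic energy above the reactant at its lowest located minimum at ωB97M-V/def2-TZVP//B3LYP-D3(BJ)/def2-SVP in the gas phase was 9.1 kcal/mol too low.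

From where do we count? The reactant is a single molecule, so there are no separated partners to consider. The path offers a second starting point, with a barrier in electronic energy above the minimum at the reactant end of the path at ωB97M-V/def2-TZVP//B3LYP-D3(BJ)/def2-SVP in the gas phase that comes to 54.1 kcal/mol.

Now the level of theory. With the saddle point and the minima on both sides kept as optimised at B3LYP-D3(BJ)/def2-SVP, the barrier in electronic energy above the reactant at its lowest located minimum in the gas phase comes to 51.4 kcal/mol at B3LYP-D3(BJ)/def2-SVP, 47.2 kcal/mol at B3LYP-D3(BJ)/def2-TZVP, 53.4 kcal/mol at M06-2X/def2-TZVP, 56.0 kcal/mol at PBE0-D3(BJ)/def2-SVP and 54.1 kcal/mol at ωB97M-V/def2-TZVP. We read the shifts one at a time. Going from B3LYP-D3(BJ)/def2-SVP to B3LYP-D3(BJ)/def2-TZVP//B3LYP-D3(BJ)/def2-SVP, in electronic energy in the gas phase, lowers the barrier, counted from the reactant at its lowest located minimum, by 4.2 kcal/mol. Going from B3LYP-D3(BJ)/def2-SVP to M06-2X/def2-TZVP//B3LYP-D3(BJ)/def2-SVP, in electronic energy in the gas phase, raises the barrier, counted from the reactant at its lowest located minimum, by 2.0 kcal/mol. Going from B3LYP-D3(BJ)/def2-SVP to PBE0-D3(BJ)/def2-SVP//B3LYP-D3(BJ)/def2-SVP, in electronic energy in the gas phase, raises the barrier, counted from the reactant at its lowest located minimum, by 4.6 kcal/mol.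

Where does the step lead? The path closes with a reaction energy of 28.1 kcal/mol in electronic energy between the minima at the two ends of the path at ωB97M-V/def2-TZVP//B3LYP-D3(BJ)/def2-SVP in the gas phase. The same path carries a reaction energy of 27.0 kcal/mol in electronic energy between the minima at the two ends of the path at B3LYP-D3(BJ)/def2-SVP in the gas phase. The step also has a reaction energy of 30.5 kcal/mol in electronic energy between the separate, relaxed molecules of the two sides at ωB97M-V/def2-TZVP//B3LYP-D3(BJ)/def2-SVP in the gas phase. The blind forecast of 22.0 kcal/mol for the reaction energy in electronic energy between the separate, relaxed molecules of the two sides at ωB97M-V/def2-TZVP//B3LYP-D3(BJ)/def2-SVP in the gas phase was 8.5 kcal/mol too low.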